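Read as drawn, the step is `Br[Si:7]Br.CC[SiH3:8]>>CC[SiH2:8][SiH:7](Br)Br`. On the left, Si7 is bonded to two bromine atoms and to nothing else. Si8 carries an ethyl group and three hydrogen atoms, and H8 is one of these three. On the right, Si7 and Si8 are bonded to each other, and the former H8 sits on Si7. Both bromine atoms remain on Si7, and the ethyl group and the two other hydrogen atoms remain on Si8. Si7 thus ends with four neighbours: two bromine atoms, Si8 and the former H8. Si8 also ends with four: the ethyl carbon, two hydrogen atoms and Si7. The bonds to bromine and the bonds within the ethyl group stay as drawn. Three bonds change. Si7-Si8 forms, Si7-H8 forms and Si8-H8 breaks.

As drawn, from left to right, this step is an insertion of a silylene into the Si-H bond of a hydrosilane. The silylene in this step bears two bromine atoms on its silicon.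

The drawn ends leave open how high the passage between them stands and where on it the transition state lies. One convention holds for the energies below: unless something else is named, barriers are counted from the complex of the two partners and given in electronic energy, in the gas phase, at B3LYP-D3(BJ)/def2-SVP. Alongside it, bond orders are Wiberg bond orders in the IAO basis and charges are IAO charges.

The three distances among Si7, Si8 and H8 are what to watch along the path. In the calculation, 1% into the stretch of the path in which the bonds change, the electronic energy at B3LYP-D3(BJ)/def2-SVP in the gas phase stands at 7.3 kcal/mol above the complex of the two partners; Si7-Si8 is 2.85 Å long (bond order 0.19), Si7-H8 is 2.03 Å long (0.21), Si8-H8 is 1.52 Å long (0.74).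

Where on the path does the transition state lie? 63% of the stretch of the path in which the bonds change lies before the transition state. How high does the transition state stand above the complex of the two partners? The calculation finds a 21.2 kcal/mol barrier in electronic energy above the complex of the two partners at B3LYP-D3(BJ)/def2-SVP in the gas phase. Beside it stands a 17.5 kcal/mol barrier in electronic energy above the complex of the two partners at ωB97M-V/def2-TZVP//B3LYP-D3(BJ)/def2-SVP in the gas phase. How far have Si7-Si8, Si7-H8 and Si8-H8 changed at the transition state? At the transition state the three forming and breaking bonds stand, on average, at 62% of their change in bond order; under 40% counts as early and over 60% as late, so it is late; the per cent of the stretch measures something else, the place on the way. The path runs in one stage.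

Si8-H8 is the bond to look at again, with Si7-Si8 and Si7-H8 beside it, at a point past the transition state. In the computed path, 74% into the stretch of the path in which the bonds change, the electronic energy at B3LYP-D3(BJ)/def2-SVP in the gas phase stands at 20.0 kcal/mol above the complex of the two partners; Si7-Si8 is 2.36 Å long (bond order 0.76), Si7-H8 is 1.60 Å long (0.76), Si8-H8 is 1.97 Å long (0.18). At 74% of that stretch the path is not yet at its end: the energy there lies 46.7 kcal/mol above the minimum at the product end of the path. The calculation assigns the step a -26.7 kcal/mol reaction energy in electronic energy between the minima at the two ends of the path at B3LYP-D3(BJ)/def2-SVP in the gas phase.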